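`COC(OC)[C:6](=[CH2:1])[CH2:2][S:4][C:7]#[N:5]>>COC(OC)[C:6]([CH2:1][N:5]=[C:7]=[S:4])=[CH2:2]`

`O=C[C:6](=[CH2:1])[CH2:2][S:4][C:7]#[N:5]>>O=C[C:6]([CH2:1][N:5]=[C:7]=[S:4])=[CH2:2]`

Each of the two reactions drawn here, read from left to right, is a [3,3]-sigmatropic rearrangement of an allylic cyanate or thiocyanate to an isocyanate or isothiocyanate.

In the dimethoxymethyl member and the formyl member alike, the reacting frame is an allyl thiocyanate: the terminal methylene carbon C1 is joined by a double bond to C6, C6 carries the methylene carbon C2, C2 is bound to the sulfur atom S4, and S4 is bound to C7, the carbon of a cyano group whose nitrogen is N5. In both reactions N5-C1 forms and S4-C2 breaks. In the same step, C6-C1 drops to a single bond, C2-C6 rises to a double bond, C7-S4 rises to a double bond, and N5-C7 passes from a triple bond to a double bond. The atoms C1, C6, C2, S4, C7 and N5 make up the ring of six atoms at the transition state. The one group that differs stands on C6: in the dimethoxymethyl member it is a carbon bearing one hydrogen and two methoxy groups, in the formyl member a carbon bearing one hydrogen and a doubly bound oxygen. No bond to C6 forms or breaks; C6 lies next to C1, which gains a bond, and next to C2, which loses one. Each product is an isothiocyanate: C1 carries the chain of N5, C7 and S4, C2 is the terminal methylene carbon, and the group stays on C6.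

The energies at both levels rest on the geometries optimised at B3LYP-D3(BJ)/def2-SVP; all barriers here are electronic energies in the gas phase; either member's barrier starts from the reactant at its lowest located minimum; a gap is called only where it is larger than 1.0 kcal/mol.

The dimethoxymethyl member's barrier stands at 20.3 kcal/mol and the formyl member's at 21.5 kcal/mol at B3LYP/def2-SVP: the two lie 1.2 kcal/mol apart, and the dimethoxymethyl member has the lower barrier.

At B3LYP-D3(BJ)/def2-SVP the calculation gives 18.7 kcal/mol for the dimethoxymethyl member and 20.1 kcal/mol for the formyl member: the two lie 1.4 kcal/mol apart, and the dimethoxymethyl member has the lower barrier.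

Going from B3LYP/def2-SVP to B3LYP-D3(BJ)/def2-SVP, the barrier of the dimethoxymethyl member moves by -1.6 kcal/mol, that of the formyl member by -1.4 kcal/mol; the gap, the formyl member's barrier less the dimethoxymethyl member's, goes from +1.2 kcal/mol to +1.4 kcal/mol: a move of 0.2 kcal/mol.

With 206 pairs of 148 reactions of this class counted, the same change of level moves a barrier by 1.5 kcal/mol in the median and a pair's gap by 0.5 kcal/mol, sizes without sign; eight of ten gaps move by 1.2 kcal/mol or less; among the 144 pairs with a called gap at B3LYP/def2-SVP the order is the same at B3LYP-D3(BJ)/def2-SVP for 132, the other way round for none and too close to call for 12; this pair is one of those counted.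

For a further pair of this class, the gap at B3LYP/def2-SVP stands for the gap at B3LYP-D3(BJ)/def2-SVP, give or take 1.2 kcal/mol in eight cases of ten; against a gap's 0.5 kcal/mol, a barrier's own median move is 1.5 kcal/mol: twice as much or more; these numbers leave aside how near either level comes to the truth.

This pair's own move of the gap, 0.2 kcal/mol, lies within the 1.2 kcal/mol that covers eight cases of ten; the order of the two holds, with the dimethoxymethyl member the lower at B3LYP/def2-SVP as at B3LYP-D3(BJ)/def2-SVP.

How often such an estimate holds was counted on some computed cases of the class; for further cases it may hold less often.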